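What sits on or next to the reacting atoms, as drawn? The reaction is `Br[c:2]1[cH:4][cH:5]o[cH:8]1.FC[CH:1]=[O:3]>>FC[C@@H:1]1[C@@H:8]2O[C@@H:5]([CH:4]=[C:2]2Br)[O:3]1`. The ring `Br[c:2]1[cH:4][cH:5]o[cH:8]1` offers C8 and C5, and the aldehyde offers C1 and O3. C8-C1 forms and C5-O3 forms. Bromine stands on C2, next to C8, in both reactions. C1 carries one hydrogen and a methylene carbon, and that methylene is where the two reactions part. In the fluoro member it bears a single fluorine. In the difluoromethyl member, whose aldehyde is `[O:3]=[CH:1]CC(F)F`, it bears a difluoromethyl group. The change sits on the carbon next to C1, and every group on a reacting atom stays as it was.

What might one predict from the structures alone? The forecaster reasoned that the barrier would depend chiefly on how electrophilic C1 would be. It assumed that both groups would act through the bonds alone. The forecaster reasoned that a fluorine on the methylene would pull strongly on C1. It thought that each fluorine one bond further out would pull less, and it reasoned that there would be two of them. It concluded that two fluorines at the farther position should match one fluorine at the nearer position. The forecaster expected a slight extra advantage for the difluoromethyl chain near the ring. The two barriers were expected to be essentially indistinguishable, with a slim gap and the difluoromethyl member marginally lower.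

Now the barriers. The setting, unless another is named: electronic energy, ωB97M-V/def2-TZVP//B3LYP-D3(BJ)/def2-SVP, the gas phase, with a barrier measured from the separated molecules. The blind forecast that the two barriers would come out about the same does not hold: the barrier in electronic energy above the separated molecules at ωB97M-V/def2-TZVP//B3LYP-D3(BJ)/def2-SVP in the gas phase for the difluoromethyl member, 21.6 kcal/mol, is higher than that for the fluoro member, 19.9 kcal/mol. How wide is the gap? The barrier in electronic energy above the separated molecules at ωB97M-V/def2-TZVP//B3LYP-D3(BJ)/def2-SVP in the gas phase of the difluoromethyl member lies 1.7 kcal/mol above that of the fluoro member. The blind forecast of 0.5 kcal/mol for the gap between the two barriers in electronic energy above the separated molecules at ωB97M-V/def2-TZVP//B3LYP-D3(BJ)/def2-SVP in the gas phase came out 1.2 kcal/mol too small.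

What has to be known about each transition state? The change stands next to C1. The bond to ask about next is C8-C1, then C5-O3. Bond orders are Wiberg bond orders in the IAO basis, at B3LYP-D3(BJ)/def2-SVP. At the transition state of the fluoro member, C8-C1 is further along than C5-O3, and C8-C1 is further along than C5-O3 at the transition state of the difluoromethyl member. Setting the two members side by side, the two members are about the same in the C8-C1 distance, the C5-O3 distance, the share of its change in bond order that C8-C1 has made and the share of its change in bond order that C5-O3 has made, all at the transition state. And the place of the saddle point along the path? The transition state is central in both members.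

Where does the step end? The reaction energy in electronic energy between the separate, relaxed molecules of the two sides at ωB97M-V/def2-TZVP//B3LYP-D3(BJ)/def2-SVP in the gas phase for the fluoro member, -3.8 kcal/mol, and that for the difluoromethyl member, -3.1 kcal/mol, are about the same.

One check remains, on the method used for the geometries. The barrier in electronic energy above the separated molecules at B3LYP-D3(BJ)/def2-SVP in the gas phase for the difluoromethyl member, 19.8 kcal/mol, is higher than that for the fluoro member, 17.2 kcal/mol.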